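Take the drawing at face value before trusting anything else: `[CH2:6]=[N+:9]=[N-:3].N#Cc1cccc([C:8]#[CH:1])c1>>N#Cc1cccc([C:8]2=[CH:1][N:3]=[N:9][CH2:6]2)c1`. What sits on the reacting atoms? In `[CH2:6]=[N+:9]=[N-:3]`, C6 is a methylene end bound to the central nitrogen N9, and N3 is the terminal nitrogen. In the partner `[CH:1]#[C:8]c1cccc(C#N)c1`, C1 carries one hydrogen and C8 carries the aryl ring. Two bonds form, C6-C8 and N3-C1, and the reacting atoms make a ring of five atoms at the transition state. The product is `N#Cc1cccc([C:8]2=[CH:1][N:3]=[N:9][CH2:6]2)c1`. C6-N9 drops to a single bond. C8-C1 is drawn triple in the partner and double in the product.

What differs between the members? The group on C8 and nothing else. Beside the 3-cyanophenyl partner stand `[CH:1]#[C:8]c1c(F)c(F)c(F)c(F)c1F`, `[CH:1]#[C:8]c1cc(F)cc(F)c1` and `[CH:1]#[C:8]c1cccc([N+](=O)[O-])c1`, the pentafluorophenyl, 3,5-difluorophenyl and 3-nitrophenyl members. Three of the four rings, as drawn, have their substituents at meta positions only: one cyano group, two fluorines, one nitro group. In these three, the ring atoms next to the one bound to C8 carry hydrogen. The pentafluorophenyl ring has fluorine on all five free ring positions, and these include the two ring atoms beside the carbon bound to C8. In no member does a substituent stand directly on a reacting atom. The drawing ends there. It cannot say how high any barrier is.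

From the structures alone, a forecaster still ventured a ranking. The forecaster reasoned that the empty orbital of the triple bond would govern the reaction. It argued that the barrier should drop as the aryl ring pulled electron density out of the triple bond. The forecaster judged the nitro group the strongest acceptor of the set. It reasoned that five fluorines would make the pentafluorophenyl ring strongly electron-deficient. It thought that a single meta cyano group would be weaker than either of these. Two meta fluorines were expected to withdraw only inductively. The forecaster concluded that the barriers would rise from the 3-nitrophenyl member through the pentafluorophenyl and 3-cyanophenyl members to the 3,5-difluorophenyl member.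

What has to be known to test that? Four barriers, all on one footing. The footing is this: energies are given in electronic energy at ωB97M-V/def2-TZVP//B3LYP-D3(BJ)/def2-SVP in the gas phase, unless something else is named, and a barrier is counted from the separated molecules. As for the four barriers themselves, the blind forecast that the barriers would rise in the order the 3-nitrophenyl member, the pentafluorophenyl member, the 3-cyanophenyl member and the 3,5-difluorophenyl member does not hold: in rising order of the barrier in electronic energy above the separated molecules at ωB97M-V/def2-TZVP//B3LYP-D3(BJ)/def2-SVP in the gas phase: the pentafluorophenyl member, 15.6 kcal/mol; the 3,5-difluorophenyl member, 16.8 kcal/mol, and the 3-nitrophenyl member, 16.9 kcal/mol, and the 3-cyanophenyl member, 17.0 kcal/mol, about the same. The width of that ladder is a range of 1.4 kcal/mol between the lowest and the highest value of the barrier in electronic energy above the separated molecules at ωB97M-V/def2-TZVP//B3LYP-D3(BJ)/def2-SVP in the gas phase in the series.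

A sceptic wants to see what else moves between the members, one quantity at a time. The reaction energy comes up for inspection next: how much energy separates the two sides of each equation? In rising order of the reaction energy in electronic energy between the separate, relaxed molecules of the two sides at ωB97M-V/def2-TZVP//B3LYP-D3(BJ)/def2-SVP in the gas phase: the pentafluorophenyl member, -57.8 kcal/mol; the 3,5-difluorophenyl member, -56.7 kcal/mol, and the 3-nitrophenyl member, -56.5 kcal/mol, and the 3-cyanophenyl member, -56.3 kcal/mol, about the same.

Now the transition state itself. How far have the two new bonds come there, and does the answer vary with the ring? One definition has to stand in place for that question: by bond order is meant the Wiberg bond order in the IAO basis, by charge the IAO charge, at B3LYP-D3(BJ)/def2-SVP. The transition state is early in all four members. That is a statement about all four at once, and the separate bonds still need checking. For the 3-cyanophenyl member, C6-C8 stands at 29% of its change in bond order at the transition state of the 3-cyanophenyl member, and N3-C1 stands at 24% of its change in bond order. At the transition state of the 3-cyanophenyl member, C6-C8 and N3-C1 are about equally far along. Turning to the pentafluorophenyl ring, C6-C8 stands at 29% of its change in bond order at the transition state of the pentafluorophenyl member, and N3-C1 stands at 24% of its change in bond order. With two fluorines on the ring, C6-C8 stands at 29% of its change in bond order at the transition state of the 3,5-difluorophenyl member, and N3-C1 stands at 25% of its change in bond order. C6-C8 and N3-C1 are about equally far along at the transition state of the 3,5-difluorophenyl member. The nitro compound remains: C6-C8 stands at 30% of its change in bond order at the transition state of the 3-nitrophenyl member, and N3-C1 stands at 24% of its change in bond order.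

Percentages of a change are one measure, and a distance is another. How long is N3-C1 at the transition state? The optimised structures have N3-C1 measuring 2.28 Å at the transition state of the 3-cyanophenyl member, N3-C1 measuring 2.28 Å at the transition state of the pentafluorophenyl member and N3-C1 measuring 2.28 Å at the transition state of the 3,5-difluorophenyl member. The nitro compound has N3-C1 measuring 2.29 Å at the transition state of the 3-nitrophenyl member.

One quantity is left to examine. The aryl ring is bound to C8, and C1 is its partner in the triple bond. What charges do these two atoms carry at the transition state, member by member? The calculation assigns a charge of -0.06 e on C8 at the transition state of the 3-cyanophenyl member and a charge of -0.23 e on C1. Next come a charge of -0.07 e on C8 at the transition state of the pentafluorophenyl member and a charge of -0.21 e on C1. The difluoro ring brings a charge of -0.06 e on C8 at the transition state of the 3,5-difluorophenyl member and a charge of -0.23 e on C1. The nitro ring brings a charge of -0.07 e on C8 at the transition state of the 3-nitrophenyl member and a charge of -0.23 e on C1.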